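`O=[N+]([O-])c1ccc(C[C:3]#[CH:9])cc1.C[B:8](Cl)[Cl:6]`

Two bonds have to be made, C3-B8 and C9-Cl6, and one has to be broken, B8-Cl6, in this reaction: `O=[N+]([O-])c1ccc(C[C:3]#[CH:9])cc1.C[B:8](Cl)[Cl:6]>>C[B:8](Cl)/[C:3](Cc1ccc([N+](=O)[O-])cc1)=[CH:9]\[Cl:6]`. As drawn, from left to right, this step is a haloboration of an alkyne, boron and the halogen adding to one side over four centres.

Reading it as a synthetic chemist, I start with who is attached to what. On the left, C3 and C9 are the two alkyne carbons. C9 is the terminal one and carries its hydrogen; C3 carries the methylene group that leads to the benzene ring, and that ring has a nitro group para to the methylene. The reagent is a boron with a methyl group and two chlorines, and Cl6 is the chlorine that moves. On the right, B8 sits on C3 and Cl6 sits on C9, and C3-C9 is drawn as a double bond where it was a triple bond. B8 has three neighbours on both sides of the arrow, with C3 taking the place of Cl6. The ring, the nitro group and the methyl group on boron are drawn alike on both sides. What I want to know is where the atoms stand along the way and what the climb costs.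

The setting, unless another is named: electronic energy, B3LYP-D3(BJ)/def2-SVP, the gas phase, with a barrier measured from the complex of the two partners. Bond orders are Wiberg bond orders in the IAO basis. The atoms to watch are B8, C3, C9 and Cl6. For these four atoms, the point at 25% of the stretch of the path in which the bonds change has an electronic energy at B3LYP-D3(BJ)/def2-SVP in the gas phase of 22.8 kcal/mol above the complex of the two partners, with 1.82 Å for C3-B8 (bond order 0.49), 2.52 Å for C9-Cl6 (0.12), 1.91 Å for B8-Cl6 (0.85).

How high is the barrier for moving Cl6 from B8 to C9? The calculation puts it at a barrier of 23.9 kcal/mol above the complex of the two partners, in electronic energy at B3LYP-D3(BJ)/def2-SVP in the gas phase. Beside it, for the same shift of Cl6, stands a barrier of 25.7 kcal/mol above the complex of the two partners, in electronic energy at ωB97M-V/def2-TZVP//B3LYP-D3(BJ)/def2-SVP in the gas phase.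

Where on the path does the transition state for this shift of Cl6 lie? The transition state lies at 32% of the stretch of the path in which the bonds change. How far have C3-B8, C9-Cl6 and B8-Cl6 come there? Early or late is judged here by the bond orders: on average the three forming and breaking bonds have come 41% of their way at the transition state (early under 40%, late over 60%), which makes it central; the place on the way, in per cent of the stretch, is a second measure. Where does C3-B8 stand there against the other two? C3-B8 is further along than C9-Cl6 at the transition state, and C3-B8 is further along than B8-Cl6 at the transition state.

Do C3-B8, C9-Cl6 and B8-Cl6 change together or one after the other? C3-B8 has made half of its change by 27% of the stretch of the path in which the bonds change, C9-Cl6 has made half of its change by 41% of that stretch, and B8-Cl6 has made half of its change by 42% of that stretch. Around Cl6, along the path C9-Cl6 and B8-Cl6 change together. For C3, C9, B8 and Cl6, the path runs in one stage.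

For the same four atoms, the point at 99% of the stretch of the path in which the bonds change has an electronic energy at B3LYP-D3(BJ)/def2-SVP in the gas phase of 8.0 kcal/mol below the complex of the two partners, with 1.57 Å for C3-B8 (bond order 0.95), 1.76 Å for C9-Cl6 (1.01), 2.88 Å for B8-Cl6 (0.06). At 99% of that stretch the path is not yet at its end: the energy there lies 3.3 kcal/mol above the minimum at the product end of the path. The calculation gives a reaction energy of -11.3 kcal/mol between the minima at the two ends of the path, in electronic energy at B3LYP-D3(BJ)/def2-SVP in the gas phase.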